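Which bonds change in `Oc1c(cc(c(c1)Cl)C[C@@H]([C@@H](Cc1[c:3]c(c(cc1Cl)O)OC[CH:9]=[CH2:4])C)C)O>>Oc1cc(Cl)c(C[C@@H](C)[C@H](Cc2c(cc(c(c2)O)O)Cl)C)[c:3]2[CH2:4][CH:9]COc21`? One bond forms, C4-C3, and none breaks as drawn. C4-C9, a double bond in the reactant, becomes a single bond in the product.

What happens here is an attack of an aryl radical on an allyl group that makes a six-membered ring.

What sits on the reacting atoms? C3 is a carbon of the ring that bears the chlorine, and it carries an open valence and no hydrogen. Its two ring neighbours bear the oxygen of the allyl group and the alkyl chain. C4 is the terminal methylene of the allyl group. C9, the inner carbon, is bonded to the methylene next to that oxygen, and in the product the unpaired electron stands on C9.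

How close are C4 and C3 in the transition state, and how much has the double bond stretched? The allyl double bond shows C4-C9 measuring 1.32 Å at the path's start. The computation yields C4-C3 at 2.32 Å in the transition state, beside C4-C9 measuring 1.34 Å at the saddle point. The new ring shows C4-C3 measuring 1.51 Å at the path's end, beside C4-C9 at 1.49 Å at the product end.

How high is the climb to this saddle point, and what energy does the step release or demand?

The neural network potential OrbMol v2 yielded both energies and geometries. For the energies, numbers mean gas-phase electronic energy, measured from the minimum on the reactant side. The climb comes out as a barrier of 6.2 kcal/mol. The step as a whole has a -37.0 kcal/mol reaction energy from the first minimum to the last. The path began from a single initial conformer. The potential was fitted to ωB97M-V/def2-TZVPD.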